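In `C[CH:9]=[O:1].C/[N:4]=[CH:8]/C>>C[N:4]1[CH:9](C)[O:1][CH:8]1C`, methyl groups sit on three of the four labelled atoms, C9, N4 and C8, while O1 bears no group. A class here gathers steps in which the same bonds change; in this step a carbon-nitrogen bond forms, a carbon-oxygen bond forms, a carbon-nitrogen double bond becomes a single bond and a carbon-oxygen double bond becomes a single bond; its fellow members are steps that start from two molecules, from a public data set, recomputed here. In the steps of one class the same bonds change and the same ones share an atom; the members have at most 9 non-hydrogen atoms. The first molecule is acetaldehyde, whose carbonyl carbon C9 carries its methyl group and one hydrogen and is doubly bonded to the terminal oxygen O1. The second is an imine, with N4 and C8 joined by the double bond; N4 carries one methyl group, and C8 carries the other methyl group and one hydrogen. Neither molecule has a formal charge or a ring, and each contains exactly one double bond, between carbon and a heteroatom. Two bonds form, N4-C9 and C8-O1, each joining an atom of one molecule to an atom of the other. C9-O1 drops to a single bond, and C8-N4 drops to a single bond. At the saddle point the reacting atoms form a ring of four atoms. The product is an oxazetidine, a saturated ring of four atoms in which O1 and N4 each link C9 to C8. C9 and C8 now each bear a methyl group, a hydrogen, O1 and N4, all through single bonds, and N4 bears its methyl group, C9 and C8. Counted from the separated molecules: electronic energies, gas phase, geometries from B3LYP-D3(BJ)/def2-SVP throughout. +2.3 kcal/mol: by so much this step's barrier moves from B3LYP-D3(BJ)/def2-SVP, 40.7 kcal/mol, to ωB97M-V/def2-TZVP, 43.0 kcal/mol. The 88 steps of its class computed alike show +1.0 kcal/mol in the median for that change, eight of ten between -0.4 kcal/mol and +2.4 kcal/mol: this step lies inside that span. The class moves by +1.0 kcal/mol in the median, by less than its allowance; on a single step the median may help or not; for a next step computed alike expect the barrier at ωB97M-V/def2-TZVP within 1.4 kcal/mol of its barrier at B3LYP-D3(BJ)/def2-SVP plus the class's median: it held in eight of ten or more of these steps. Taken as it is, this step's barrier at B3LYP-D3(BJ)/def2-SVP misses the one at ωB97M-V/def2-TZVP by 2.3 kcal/mol; with the median added the sum reads 41.7 kcal/mol and misses by 1.3 kcal/mol: within the allowance. This step belongs to the 88 steps counted.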